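Student: How hard is it for these two molecules to react?

Tutor: Which bonds change, and how high is the barrier to changing them? Begin with the reaction as drawn: `O=c1c(C(=O)O)cn(CC2(CCCC2)c2cn(C)c3ccc[n:1]c32)cc1O.c1cc(ccc1F)[CH2:6][Br:3]>>c1(C(=O)O)c(c(O)cn(c1)CC1(CCCC1)c1c2c(n(C)c1)ccc[n+:1]2[CH2:6]c1ccc(cc1)F)=O.[Br-:3]`.

The change drawn is a substitution of halide by the ring nitrogen of a pyridine-type heteroarene.

Now read the two sides against each other. The substrate is built on a five-membered ring fused to a six-membered ring. N1 sits in the latter and carries no group on the left. The ring-fusion carbon beside N1 is bonded to the carbon that bears the cyclopentane ring. In the fluorobenzyl bromide, C6 is a methylene carbon holding Br3 and the fluorophenyl ring. On the right, N1 has a formal positive charge and carries C6, and Br3 stands alone as bromide. So N1-C6 forms and C6-Br3 breaks.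

How long are these two bonds at the transition state, and how much of each is present there? In the reactant the computation yields C6-Br3 of length 1.97 Å at the reactant end. The saddle point shows N1-C6 at 1.99 Å and C6-Br3 at 2.59 Å in the transition state. In the product we find N1-C6 at 1.49 Å at the product end.

For the second half of that question, a word on terms: Wiberg bond orders and charges were taken from GFN2-xTB. The saddle-point structure carries a bond order of 0.36 for N1-C6 at the transition state beside a bond order of 0.43 for C6-Br3.

Which partner gives up electrons in that structure? The substrate has given up charge at the transition state, and the fluorobenzyl bromide has taken up charge at the transition state.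

That leaves your question of how hard the step is. The neural network potential OrbMol v2 provided geometries and energies. For the energy, energies are gas-phase electronic energy, counted from the two partners' complex, unless said otherwise. The calculation returns a 30.5 kcal/mol barrier. The path began from one starting conformer. The potential approximates ωB97M-V with def2-TZVPD.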